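The structures as drawn show what surrounds each of the four atoms that must take on a new partner. In `[CH:3]#[N+:9][NH-:7]`, C3 carries one hydrogen, N7 carries one hydrogen and the formal negative charge, and the formally positive N9 stands between them. In `COC(OC)[C:8](C)=[CH2:4]`, C4 is a methylene end, while C8 bears a methyl group and a dimethoxymethyl group. The reaction as drawn is `[CH:3]#[N+:9][NH-:7].COC(OC)[C:8](C)=[CH2:4]>>COC(OC)[C@:8]1(C)[NH:7][N:9]=[CH:3][CH2:4]1`.

As drawn, from left to right, this step is a 1,3-dipolar cycloaddition of a nitrile imine to an alkene.

Two bonds form, C3-C4 and N7-C8, and C4-C8 drops to a single bond. In `COC(OC)[C@@:8]1(C)[CH2:4][CH:3]=[N:9][NH:7]1` a ring runs through C3, C4, C8, N7 and N9; C8 keeps both of its groups and is now bonded to N7, and C3 is drawn with a double bond to N9.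

The saddle point and the minima on both sides were optimised at B3LYP-D3(BJ)/def2-SVP, and every other level discussed here is a single point on those structures. At that saddle point the reacting atoms form a ring of five atoms. Two questions are open. What barrier lies between the separated molecules and this ring of reacting atoms, and what reaction energy belongs to the step? How far do these two numbers differ from level to level?

Unless the sentence names something else, read every energy as electronic energy at B3LYP-D3(BJ)/def2-SVP in the gas phase and every barrier as measured from the separated molecules. The calculation finds a 3.4 kcal/mol barrier at B3LYP-D3(BJ)/def2-SVP in the gas phase, in electronic energy, above the separated molecules. The step as a whole comes with a reaction energy of -64.9 kcal/mol at B3LYP-D3(BJ)/def2-SVP in the gas phase, in electronic energy, between the separate, relaxed molecules of the two sides.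

The next single point exchanges the functional and leaves the basis set as it is, and it yields a 3.2 kcal/mol barrier at PBE0-D3(BJ)/def2-SVP//B3LYP-D3(BJ)/def2-SVP in the gas phase, in electronic energy, above the separated molecules. Its counterpart for the whole step is a reaction energy of -74.0 kcal/mol at PBE0-D3(BJ)/def2-SVP//B3LYP-D3(BJ)/def2-SVP in the gas phase, in electronic energy, between the separate, relaxed molecules of the two sides. From B3LYP-D3(BJ)/def2-SVP to PBE0-D3(BJ)/def2-SVP//B3LYP-D3(BJ)/def2-SVP the barrier, counted from the separated molecules, moves by 0.2 kcal/mol: the two values count as about the same; both barriers are in electronic energy in the gas phase.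

Keeping that functional and changing the basis set alone gives a 5.3 kcal/mol barrier at PBE0-D3(BJ)/def2-TZVP//B3LYP-D3(BJ)/def2-SVP in the gas phase, in electronic energy, above the separated molecules. For the whole step this single point provides a reaction energy of -68.8 kcal/mol at PBE0-D3(BJ)/def2-TZVP//B3LYP-D3(BJ)/def2-SVP in the gas phase, in electronic energy, between the separate, relaxed molecules of the two sides. From B3LYP-D3(BJ)/def2-SVP to PBE0-D3(BJ)/def2-TZVP//B3LYP-D3(BJ)/def2-SVP the barrier, counted from the separated molecules, rises by 1.9 kcal/mol; both barriers are in electronic energy in the gas phase.

One further functional remains, on that same basis set, and with it the calculation arrives at a 7.0 kcal/mol barrier at ωB97M-V/def2-TZVP//B3LYP-D3(BJ)/def2-SVP in the gas phase, in electronic energy, above the separated molecules. Beside this barrier stands a reaction energy of -70.0 kcal/mol at ωB97M-V/def2-TZVP//B3LYP-D3(BJ)/def2-SVP in the gas phase, in electronic energy, between the separate, relaxed molecules of the two sides. From B3LYP-D3(BJ)/def2-SVP to ωB97M-V/def2-TZVP//B3LYP-D3(BJ)/def2-SVP the barrier, counted from the separated molecules, rises by 3.6 kcal/mol; both barriers are in electronic energy in the gas phase.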